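Question: what barrier, what length of the forming bond and what kind of transition state belong to the step `Brc1ccc(-c2cn[c:7]([N:9]=[N+:1]=[N-:6])[n:4]c2)cc1>>Brc1ccc(-c2cn[c:7]3[n:9][n:1][n:6][n:4]3c2)cc1`?

The forecaster could see the structures, the bonds that change, the level and the medium, and it could see no number of the calculation. The structures give this much. In the reactant an azide chain hangs on C7 of a pyrimidine ring: N9 is joined to C7, N1 stands in the middle with a formal positive charge, and N6 is the terminal atom with a formal negative charge. C7 also has the ring nitrogen N4 as a neighbour. A para-bromophenyl group is attached to the ring carbon opposite C7. N4-N6 forms, and no bond breaks. The product carries a new five-membered ring fused to the six-membered ring. As drawn, from left to right, this step is an azide-tetrazole ring closure.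

The forecaster reasoned that the main cost would be bending the azide unit so that N6 could reach N4, along with reorganising the π system. It judged that N4 would be a modest nucleophile in an electron-poor ring. The bromophenyl group was expected to be too remote to help or hinder. The forecaster assumed that the closure would be close to thermoneutral, and that a moderate barrier should go with that. For the forming bond it expected the length usual for concerted pericyclic closures of this type, with the azide already bent. From a closure so near thermoneutral it expected a central transition state, neither early nor late.

Now the energies. Barriers are counted from the reactant at its lowest located minimum; unless something else is named they are given in electronic energy, in the gas phase, at ωB97M-V/def2-TZVP//B3LYP-D3(BJ)/def2-SVP. For the step as a whole the calculation gives a 1.2 kcal/mol reaction energy in electronic energy between the separate, relaxed molecules of the two sides at ωB97M-V/def2-TZVP//B3LYP-D3(BJ)/def2-SVP in the gas phase. Then the climb to the saddle point. The barrier in electronic energy above the reactant at its lowest located minimum in the gas phase, always with the saddle point and the minima on both sides as optimised at B3LYP-D3(BJ)/def2-SVP, comes to 25.0 kcal/mol at B3LYP-D3(BJ)/def2-SVP, 25.4 kcal/mol at M06-2X/6-31G(d), 27.8 kcal/mol at M06-2X/def2-TZVP, 26.3 kcal/mol at ωB97X-D/def2-SVP and 24.2 kcal/mol at ωB97M-V/def2-TZVP. The blind forecast of 21.0 kcal/mol for the barrier in electronic energy above the reactant at its lowest located minimum at ωB97M-V/def2-TZVP//B3LYP-D3(BJ)/def2-SVP in the gas phase lies 3.2 kcal/mol under the calculated value.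

The surrounding medium comes next. Going from the gas phase to the SMD (solvation model based on density) continuum model of toluene at B3LYP-D3(BJ)/def2-SVP, in electronic energy, lowers the barrier, counted from the reactant at its lowest located minimum, by 1.7 kcal/mol. Going from the gas phase to the SMD (solvation model based on density) continuum model of acetonitrile at B3LYP-D3(BJ)/def2-SVP, in electronic energy, lowers the barrier, counted from the reactant at its lowest located minimum, by 3.1 kcal/mol.

On to the geometry of the new bond. Where the path ends, the structure has an N4-N6 distance of 1.35 Å at the product end of the path, and the saddle point has an N4-N6 distance of 1.93 Å at the transition state. The forecast of 1.95 Å for N4-N6 is 0.02 Å longer than the calculated value and counts as a hit.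

What remains is the electronic state of the saddle point. Charges are IAO charges and bond orders are Wiberg bond orders in the IAO basis, at B3LYP-D3(BJ)/def2-SVP. For one atom of the new bond the calculation has -0.33 e on N4 at the reactant end of the path and -0.19 e on N4 at the transition state. The other end of that bond shows -0.12 e on N6 at the reactant end of the path and -0.06 e on N6 at the transition state. The optimised saddle point carries an N4-N6 bond order of 0.48, along with a C7-N9 bond order of 1.22 and an N1-N6 bond order of 2.07. N4-N6 stands at 39% of its change in bond order. The blind forecast that the transition state would be central does not hold: this is an early transition state.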